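In `Fc1ccc([N:2]=[N+:5]=[N-:4])cc1.C[C:6]#[C:9]C(F)F>>C[c:6]1[n:2](-c2ccc(F)cc2)[n:5][n:4][c:9]1C(F)F`, the azide nitrogen N2 carries a phenyl ring with fluorine in the para position, N5 is the central nitrogen of the chain, and N4 is the terminal one, bonded only to N5. The alkyne has the triple bond C6-C9; C6 bears a methyl group and C9 a difluoromethyl group. Each partner thus has two distinct ends. The product drawn is a five-membered ring of N2, N5, N4, C9 and C6. Two new bonds close it: N2-C6 joins the nitrogen bearing the aryl group to the carbon bearing the methyl group, and N4-C9 joins the terminal nitrogen to the carbon bearing the difluoromethyl group. The drawing pairs the ends in this way, so the methyl group stands on the ring carbon next to the aryl-bearing nitrogen, and the difluoromethyl group on the ring carbon next to N4. The nitrogen N5 takes part in neither new bond, and the methyl and difluoromethyl carbons stay outside the ring. N2-N5, N5-N4 and C6-C9 remain in the ring as links between the same atoms. Every atom of the two reactants reappears in the product.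

The step drawn here, read from left to right, is a 1,3-dipolar cycloaddition of an azide to an alkyne. In the calculation, the path has a single stage. Two conventions apply to the path from here on. What follows is electronic energy at B3LYP-D3(BJ)/def2-SVP in the gas phase, with each barrier counted from the complex of the two partners, wherever nothing else is named. Further, by bond order is meant the Wiberg bond order in the IAO basis, by charge the IAO charge.

The atoms to look at along the path are N2 with C6 and N4 with C9. 25% of the way along the stretch of the path in which the bonds change, the electronic energy at B3LYP-D3(BJ)/def2-SVP in the gas phase lies 20.1 kcal/mol above the complex of the two partners; N2-C6 measures 2.31 Å (bond order 0.21), N4-C9 measures 2.16 Å (0.26). Where on this stretch does the transition state lie? 28% of the stretch of the path in which the bonds change lies before the transition state. How high is the barrier to that transition state? The calculation gives a barrier of 20.2 kcal/mol above the complex of the two partners, in electronic energy at B3LYP-D3(BJ)/def2-SVP in the gas phase. Beside it stands a barrier of 24.0 kcal/mol above the complex of the two partners, in electronic energy at ωB97M-V/def2-TZVP//B3LYP-D3(BJ)/def2-SVP in the gas phase. How far has bond formation come at the transition state? The two forming bonds have made 21% of their change in bond order at the transition state, on average: by that measure (under 40% early, over 60% late) it is early; where it lies on the way, in per cent of the stretch, is another measure.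

Beyond the transition state, the same four atoms, N2, C6, N4 and C9, are the ones to look at. 97% of the way along the stretch of the path in which the bonds change, the electronic energy at B3LYP-D3(BJ)/def2-SVP in the gas phase lies 43.3 kcal/mol below the complex of the two partners; N2-C6 measures 1.46 Å (bond order 1.16), N4-C9 measures 1.39 Å (1.26). At 97% of that stretch the path is not yet at its end: the energy there lies 23.2 kcal/mol above the minimum at the product end of the path. The step has a -66.5 kcal/mol reaction energy between the minima at the two ends of the path, in electronic energy at B3LYP-D3(BJ)/def2-SVP in the gas phase.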